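Look first at what sits on the reacting atoms in `Cc1ccc([S@:4]([CH2:9][CH:1]=[CH2:3])=[O:8])cc1`. S4 carries three things: a tolyl ring, the oxygen O8, and an allyl chain attached through the methylene carbon C9. C9 is joined to C1, and C1 is drawn with a double bond to the terminal carbon C3. Now look at `Cc1ccc([S:4][O:8][CH2:3][CH:1]=[CH2:9])cc1`. What has to happen? C3-O8 forms and C9-S4 breaks. C1-C9 rises to a double bond, and C3-C1 and S4-O8 each drop to a single bond. The reacting atoms S4, O8, C3, C1 and C9 close a ring of five atoms at the transition state.

How high would you put the climb from the drawings alone? The forecaster reasoned that a small cyclic reorganization in one stage should cost a moderate amount. It reasoned that sulfur should give up the allyl carbon readily, and that the oxygen should be a good partner for the alkene terminus. On the balance between the two ends, the forecaster expected the sulfoxide to be the favoured side. It thought that the sulfur-oxygen link of the product would be weak, so the step should run uphill.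

Before any number you need a convention: energies are given in electronic energy at ωB97M-V/def2-TZVP//B3LYP-D3(BJ)/def2-SVP in the gas phase, unless something else is named, and a barrier is counted from the minimum at the reactant end of the path. For this saddle point the calculation gives a barrier in electronic energy above the minimum at the reactant end of the path at ωB97M-V/def2-TZVP//B3LYP-D3(BJ)/def2-SVP in the gas phase that comes to 24.2 kcal/mol. On the barrier, the blind forecast of 22.0 kcal/mol for the barrier in electronic energy above the minimum at the reactant end of the path at ωB97M-V/def2-TZVP//B3LYP-D3(BJ)/def2-SVP in the gas phase was 2.2 kcal/mol too low. For the two ends the calculation gives a reaction energy in electronic energy between the minima at the two ends of the path at ωB97M-V/def2-TZVP//B3LYP-D3(BJ)/def2-SVP in the gas phase that comes to 0.7 kcal/mol. On the reaction energy, the blind forecast of 7.0 kcal/mol for the reaction energy in electronic energy between the minima at the two ends of the path at ωB97M-V/def2-TZVP//B3LYP-D3(BJ)/def2-SVP in the gas phase was 6.3 kcal/mol too high.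

Is that the only barrier you can quote? Walk through the kinds of energy. With the vibrational ground level included, the calculation gives a barrier in electronic energy with zero-point energy above the minimum at the reactant end of the path at ωB97M-V/def2-TZVP//B3LYP-D3(BJ)/def2-SVP in the gas phase that comes to 23.6 kcal/mol. The enthalpy of activation is the difference in enthalpy between the saddle point and the starting minimum, thermal contributions included. Here the calculation gives a barrier in enthalpy above the minimum at the reactant end of the path at ωB97M-V/def2-TZVP//B3LYP-D3(BJ)/def2-SVP in the gas phase that comes to 23.2 kcal/mol. Next comes a barrier in free energy (harmonic, 1 atm) above the minimum at the reactant end of the path at ωB97M-V/def2-TZVP//B3LYP-D3(BJ)/def2-SVP in the gas phase that comes to 24.5 kcal/mol. With the other treatment of the low modes the calculation gives a barrier in free energy (low modes after Grimme, 1 atm) above the minimum at the reactant end of the path at ωB97M-V/def2-TZVP//B3LYP-D3(BJ)/def2-SVP in the gas phase that comes to 24.2 kcal/mol. At the other standard state it gives a barrier in free energy (low modes after Grimme, 1 M) above the minimum at the reactant end of the path at ωB97M-V/def2-TZVP//B3LYP-D3(BJ)/def2-SVP in the gas phase that comes to 24.2 kcal/mol.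

What do other levels give for the same geometries? According to the calculation, keeping the structures of the saddle point and of the minima on both sides as B3LYP-D3(BJ)/def2-SVP gave them, the barrier in electronic energy above the minimum at the reactant end of the path in the gas phase is 11.7 kcal/mol at B3LYP-D3(BJ)/def2-SVP, 21.0 kcal/mol at PBE0-D3(BJ)/def2-TZVP, 17.8 kcal/mol at ωB97X-D/def2-SVP and 24.2 kcal/mol at ωB97M-V/def2-TZVP. Against the geometry's own level, going from B3LYP-D3(BJ)/def2-SVP to PBE0-D3(BJ)/def2-TZVP//B3LYP-D3(BJ)/def2-SVP, in electronic energy in the gas phase, raises the barrier, counted from the minimum at the reactant end of the path, by 9.3 kcal/mol. Likewise, going from B3LYP-D3(BJ)/def2-SVP to ωB97X-D/def2-SVP//B3LYP-D3(BJ)/def2-SVP, in electronic energy in the gas phase, raises the barrier, counted from the minimum at the reactant end of the path, by 6.1 kcal/mol. The medium is left, and the calculation finds that going from the gas phase to a conductor-like polarizable continuum model of toluene at B3LYP-D3(BJ)/def2-SVP, in electronic energy, raises the barrier, counted from the minimum at the reactant end of the path, by 1.5 kcal/mol. For the second medium, going from the gas phase to a conductor-like polarizable continuum model of acetonitrile at B3LYP-D3(BJ)/def2-SVP, in electronic energy, raises the barrier, counted from the minimum at the reactant end of the path, by 2.8 kcal/mol.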